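How far along its path does the saddle point of the step `O=[C:8]([N:3]=[N+:7]=[N-:5])[c:6]1ccccc1Oc1ccccc1>>[N:5]#[N:7].O=[C:8]=[N:3][c:6]1ccccc1Oc1ccccc1` lie, and where does that stand among the steps of its class? The bonds to be dealt with are these: C6-N3 has to be made, while C6-C8 and N3-N7 have to be broken. As drawn, from left to right, this step is a Curtius rearrangement.

The reactant, `[N-:5]=[N+:7]=[N:3][C:8](=O)[c:6]1ccccc1Oc1ccccc1`, is an acyl azide. The products are dinitrogen, `[N:5]#[N:7]`, and an aryl isocyanate, `O=[C:8]=[N:3][c:6]1ccccc1Oc1ccccc1`, so one molecule gives two. In the reactant, C8 is a carbonyl carbon with three neighbours: the carbonyl oxygen, the ring carbon C6 and the azide nitrogen N3. The azide group is a chain of three nitrogens. N3 is bonded to C8 and to N7, N7 carries a formal positive charge, and the end atom N5 carries a formal negative charge. N3 bears no hydrogen.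

C6 is a carbon of a benzene ring and also bears no hydrogen. It has two ring neighbours: one carries the phenoxy group through its ether oxygen, and the other carries a hydrogen. That phenoxy group stands next to the reacting carbon C6 in the reactant and again in the isocyanate. The molecule has two benzene rings, joined through that ether oxygen, and neither ring opens in this step.

In the step, the aryl group moves from carbon to nitrogen. C6-C8 breaks and C6-N3 forms, a new bond between the ring carbon and the nitrogen. N3-N7 breaks, and N5 and N7 leave as dinitrogen. Two further bonds change in the same step: C8-N3 rises to a double bond, and N7-N5 rises to a triple bond. The carbonyl oxygen stays on C8, drawn with a double bond on both sides. In the isocyanate, C8 has two neighbours, that oxygen and N3, and N3 is bonded to C8 and C6. No hydrogen moves anywhere in the step.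

A bond's progress is the share made of its change in Wiberg bond order from end to end of the path; the energies, electronic, in the gas phase, at B3LYP-D3(BJ)/def2-SVP, count from the minimum at the reactant end of the path. 36.3 kcal/mol up to the saddle point, -52.3 kcal/mol from end to end of the path. The saddle point has C6-N3 at 2.11 Å (bond order 0.19), C6-C8 at 1.55 Å (bond order 0.81) and N3-N7 at 1.76 Å (bond order 0.52). On the mean the three forming and breaking bonds have come 34% of their way at the saddle point; the 165 steps of its class computed alike show a median of 35%, eight of ten between 33% and 36%: this step lies at the lower edge of that span, within a point of its end. Halved at the median of their reaction energies, -47.7 kcal/mol, these steps show a median of 35% at the saddle points of the more downhill half and of 35% in the other half: within a point of each other: in this class the two halves do not part; this step is of the more downhill half. Beside two other classes computed alike, from the most downhill on, each with its median reaction energy and the median of how far the bonds have come at its saddle points: this step's own class, 165 steps: -47.7 kcal/mol, 35%; 120 steps of the kind a propargyl Claisen-type [3,3]-sigmatropic rearrangement to an allene: -24.9 kcal/mol, 38%; 54 steps of the kind an ester pyrolysis (syn elimination of an acid from a carboxylic or carbonic ester): +9.6 kcal/mol, 53%. Eight of ten or more of the steps of this step's class keep within 2 points of its median; allow for as much on a next step of the class. With the geometries unchanged, a better level, ωB97M-V/def2-TZVP, gives this step a barrier of 28.1 kcal/mol and a reaction energy of -60.4 kcal/mol. At ωB97M-V/def2-TZVP the median reaction energy for this step's class would be about -56 kcal/mol in place of -47.7 kcal/mol.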